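`COC(=O)[N-:5][N+:2](C)=[CH2:7].C1CC1[C:3]#[CH:1]>>COC(=O)[N:5]1[N:2](C)[CH2:7][C:3](C2CC2)=[CH:1]1`

`COC(=O)[N-:5][N+:2](C)=[CH2:7].COC[C:3]#[CH:1]>>COC[C:3]1=[CH:1][N:5](C(=O)OC)[N:2](C)[CH2:7]1`

Taken from left to right as drawn, each of the two reactions is a 1,3-dipolar cycloaddition of an azomethine imine to an alkyne.

The one change between the two structures is the group on C3: a cyclopropyl group in the cyclopropyl member, a methoxymethyl group in the methoxymethyl member. On the left-hand side of each reaction stand two molecules. One is the azomethine imine, shared by both members: N5 carries a methoxycarbonyl group and a formal negative charge, N2 carries a methyl group and a formal positive charge, and N2 is double-bonded to the methylene carbon C7. The other is a terminal alkyne, with C3 triple-bonded to C1, and C1 carrying hydrogen. On the right-hand side stands one molecule, a ring closed through N5, N2, C7, C3 and C1. Two bonds are new there: C7-C3 and N5-C1. No bond between two atoms is gone outright. C7-N2, double on the left, is single on the right; C3-C1, triple on the left, is double on the right; the formal charges on N5 and N2 are gone. The changed group stands directly on C3, an atom whose bonds change, on both sides: on an alkyne carbon on the left, on a ring carbon of the C3-C1 double bond on the right. The cyclopropyl group is joined to C3 through a ring carbon, the methoxymethyl group through its methylene carbon, with the oxygen one atom further off.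

Either member's reaction energy is a difference between the separate, relaxed molecules of the two sides: right-hand side less left-hand side; the structures of reactants and products were optimised once, in the gas phase, and both media use them; two reaction energies within 1.0 kcal/mol of each other are too close to call; otherwise the more negative one is named as the lower; what is compared throughout is the electronic reaction energy at B3LYP-D3(BJ)/def2-SVP.

For the reaction energy in the gas phase the calculation returns -67.4 kcal/mol for the cyclopropyl member and -70.8 kcal/mol for the methoxymethyl member, so that the methoxymethyl member lies 3.4 kcal/mol lower.

The cyclopropyl member has a reaction energy of -64.1 kcal/mol in a conductor-like polarizable continuum model of toluene, the methoxymethyl member one of -67.5 kcal/mol: a difference of 3.4 kcal/mol, and the methoxymethyl member lies lower.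

Run the methoxymethyl member's reaction forwards and the cyclopropyl member's backwards, on paper: the energy of that exchange is the methoxymethyl member's reaction energy less the cyclopropyl member's.

On going from the gas phase to the conductor-like model of toluene the reaction energy of the cyclopropyl member shifts by +3.3 kcal/mol, the one of the methoxymethyl member by +3.3 kcal/mol; the difference is -3.4 kcal/mol both times: unchanged to the tenth.

From 257 reactions of this class 263 pairs were formed and counted: the median sizes are 3.1 kcal/mol for the shift of a reaction energy and 0.3 kcal/mol for the change of a difference; in eight pairs out of ten the change stays at 0.7 kcal/mol or less; a lower member can be named in the gas phase in 197 pairs: in the conductor-like model of toluene the same member is lower in 191, the other in none, and the call is too close in 6; this pair was itself counted for the class.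

For a pair of the class that was not counted, the difference in the gas phase serves as the estimate in the conductor-like model of toluene, to within 0.7 kcal/mol eight times out of ten; of the 197 ranked pairs the ranking survives in 191; single reaction energies are shifted at least twice as much, 3.1 kcal/mol against 0.3 kcal/mol in the median; agreement between the two settings is counted; the accuracy of the continuum model is a separate matter.

The rule holds exactly here: the difference is the same to the tenth at both settings; in the gas phase as in the conductor-like model of toluene, the lower reaction energy belongs to the methoxymethyl member.

How often such an estimate holds was counted on some computed cases of the class; for further cases it may hold less often.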